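`CC(C)(C)[C:7]1=[CH:4][CH:8]=[CH:3][C@H:6]1[SiH3:2]>>CC(C)(C)[C@:7]1([SiH3:2])[CH:4]=[CH:8][CH:3]=[CH:6]1`

`CO[C:7]1=[CH:4][CH:8]=[CH:3][C@@H:6]1[SiH3:2]>>CO[C@@:7]1([SiH3:2])[CH:4]=[CH:8][CH:3]=[CH:6]1`

As drawn, from left to right, either reaction is a [1,5]-sigmatropic shift of a silyl group around a cyclopentadiene ring.

Same in both: a five-membered carbon ring of C7, C4, C8, C3 and C6, with a silyl group, Si2, on C6. C6 is the saturated ring atom and carries one hydrogen beside the silyl group. The ring double bonds of each reactant are C7-C4 and C8-C3, joined through the single bond C4-C8, which makes each reactant a substituted cyclopentadiene. Bond changes, identical for the two: Si2-C7 forms and Si2-C6 breaks. C6-C3 rises to a double bond, and C4-C8 rises to a double bond. C7-C4 drops to a single bond, and C8-C3 drops to a single bond. One thing differs, the group on C7: a tert-butyl group in the tert-butyl member, a methoxy group, attached through its oxygen, in the methoxy member. This group sits directly on the atom that gains the new bond to silicon, and next to C6, the atom that loses its bond to silicon. In each product, C7 is the saturated ring atom and carries the varied group and the silyl group on one carbon. C6 keeps its hydrogen, and the ring is again a cyclopentadiene, with double bonds C4-C8 and C6-C3.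

The zero of both barriers is the reactant at its lowest located minimum; the barriers are given in electronic energy, all of them at B3LYP-D3(BJ)/def2-SVP; both media use one set of geometries, optimised in the gas phase; a gap is called only where it is larger than 1.0 kcal/mol.

The tert-butyl member's barrier stands at 14.3 kcal/mol and the methoxy member's at 20.9 kcal/mol in the gas phase, a gap of 6.6 kcal/mol with the tert-butyl member as the lower.

In a conductor-like polarizable continuum model of acetonitrile, the tert-butyl member has a barrier of 14.1 kcal/mol and the methoxy member one of 20.9 kcal/mol: the tert-butyl member has the lower barrier, by 6.8 kcal/mol.

Going from the gas phase to the conductor-like model of acetonitrile, the barrier of the tert-butyl member moves by -0.2 kcal/mol, that of the methoxy member by 0.0 kcal/mol; the gap, the methoxy member's barrier less the tert-butyl member's, goes from +6.6 kcal/mol to +6.8 kcal/mol: a move of 0.2 kcal/mol.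

With 132 pairs of 107 reactions of this class counted, by size, the median move is 0.1 kcal/mol for a barrier and 0.2 kcal/mol for a gap, and eight gaps of ten move by 0.5 kcal/mol or less; 98 of the pairs have a gap that is called in the gas phase: in the conductor-like model of acetonitrile the order is kept in 95 of these, turned round in none and too close to call in 3; the count takes in this pair too.

Should a further pair of this class come up, take the gap in the gas phase as the estimate of the gap in the conductor-like model of acetonitrile, usually to within 0.5 kcal/mol; a single barrier moves no further here than a gap: 0.1 kcal/mol in the median against 0.2 kcal/mol; how true the continuum model is lies outside these numbers.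

The gap of this pair moves by 0.2 kcal/mol, which lies within the 0.5 kcal/mol that covers eight cases of ten; and the order stands: the lower barrier is the tert-butyl member's in the gas phase and in the conductor-like model of acetonitrile.

How often such an estimate holds was counted on some computed cases of the class; for further cases it may hold less often.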